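Start with the groups in `C[C@H:7]1[CH:4]=[C:1](C2CC2)[CH2:5][N:6]=[N:8]1`. C7 carries a methyl group and one hydrogen, and it is the one stereocentre in the molecule. C1 carries a cyclopropyl group. C4 has a single hydrogen, and C5 is a plain methylene with two hydrogens. The two nitrogens, N6 and N8, carry no groups at all, only their ring bonds.

The molecule is one six-membered ring of four carbons and two nitrogens. Going round it: N8 is joined to C7, C7 to C4, C4 by a double bond to C1, C1 to C5, C5 to N6, and N6 by a double bond back to N8. So each nitrogen is bonded to one saturated ring carbon, C7 on one side and C5 on the other, and C4 and C1 share the carbon-carbon double bond between them.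

The reaction as drawn is `C[C@H:7]1[CH:4]=[C:1](C2CC2)[CH2:5][N:6]=[N:8]1>>C/[CH:7]=[CH:4]/[C:1](C1CC1)=[CH2:5].[N:6]#[N:8]`, a single step. In that step C7-N8 breaks and C5-N6 breaks, which opens the ring at both carbon-nitrogen links. N6-N8 rises to a triple bond, and the two nitrogens leave as dinitrogen. In the same step C7-C4 rises to a double bond, C1-C5 rises to a double bond, and C4-C1 drops to a single bond.

What stays behind is the open diene `[CH2:5]=[C:1](/[CH:4]=[CH:7]/C)C1CC1`, with the chain C5, C1, C4, C7. C5 is now its terminal methylene. The cyclopropyl group is still on C1, now an inner diene carbon beside that methylene. The methyl group is still on C7, now a doubly bonded carbon with one hydrogen, and so the stereocentre is gone. As drawn, the methyl group and C1 stand trans across the C7-C4 double bond.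

For this reaction's class there is a card, counted over 36 reactions that we computed ourselves; as drawn, each is a retro-Diels-Alder loss of dinitrogen from a 3,6-dihydropyridazine to a diene, and each has a path that joins its two ends; all of them start from a 3,6-dihydropyridazine with groups beside nitrogen and on the double bond, and vary in the group on a double-bond carbon of 3,6-dihydropyridazine, with a fixed methyl group on the saturated ring carbon on the far side of the double bond. A barrier counts from the minimum at the reactant end of the path; all energies are electronic, at ωB97M-V/def2-TZVP//B3LYP-D3(BJ)/def2-SVP in the gas phase. From 11.6 kcal/mol to 12.9 kcal/mol run the middle eight tenths of the card's barriers; the median of all is 12.3 kcal/mol. Tried on its own members, each left out in turn, the median of the others misses the calculated barrier by 0.5 kcal/mol on the mean; 97% of these estimates lie within two kcal/mol. The card's estimate for this reaction, made without it, comes to 12.3 kcal/mol. Its calculated barrier is 13.1 kcal/mol. Against the card's middle eight tenths this barrier lies over the span's upper end. The estimate came out 0.8 kcal/mol too low, a miss about as large as the card's mean error of 0.5 kcal/mol. At the saddle point, C7-N8 measures 1.84 Å to 1.90 Å in eight of ten of the card's reactions, 1.88 Å by the card's estimate and 1.86 Å in the calculation; C5-N6 measures 1.74 Å to 1.81 Å in eight of ten of the card's reactions, 1.77 Å by the card's estimate and 1.81 Å in the calculation. By how far its bonds have changed, this is an early transition state.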